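`CC[C:6]#[N+:4][CH2-:5].CC[C:9]#[C:8]C`

Two bonds have to be made, C6-C9 and C5-C8, and none has to break as drawn, in `CC[C:6]#[N+:4][CH2-:5].CC[C:9]#[C:8]C>>CC[C:6]1=[N:4][CH2:5][C:8](C)=[C:9]1CC`. The step drawn here, read from left to right, is a 1,3-dipolar cycloaddition of a nitrile ylide to an alkyne.

Take the left partner, `[CH2-:5][N+:4]#[C:6]CC`. C5 is a methylene end with a formal negative charge, N4 holds the formal positive charge, and C6 carries the ethyl group and is joined to N4 by a triple bond as drawn. The right partner is `C[C:8]#[C:9]CC`: C8 carries a methyl group, C9 an ethyl group, and C9-C8 is the triple bond between them. Pairing the atoms by their labels, the methylene end C5 goes onto the methyl-bearing C8, and C6 goes onto the ethyl-bearing C9. Note to self: the two ethyl groups land on neighbouring atoms.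

The product is `CC[C:6]1=[N:4][CH2:5][C:8](C)=[C:9]1CC`, and it holds a five-membered ring. Going round that ring, the atoms are C6, N4, C5, C8 and C9. In the drawing C9-C8 is now a double bond, with the methyl group still on C8 and the ethyl group still on C9. C6 and N4 are joined by a double bond, C5-N4 is drawn single on both sides, and N4 and C5 are drawn uncharged.

Two conventions to fix for the numbers. Unless something else is named, barriers are counted from the complex of the two partners and given in electronic energy, in the gas phase, at B3LYP-D3(BJ)/def2-SVP. By bond order is meant the Wiberg bond order in the IAO basis, by charge the IAO charge.

The pair to watch along the path is C6-C9 and C5-C8. How long are they at a point on the climb? In the calculation, 25% into the stretch of the path in which the bonds change, the electronic energy at B3LYP-D3(BJ)/def2-SVP in the gas phase stands at 14.9 kcal/mol above the complex of the two partners; C6-C9 is 2.47 Å long (bond order 0.17), C5-C8 is 2.56 Å long (0.17).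

Where along that stretch does the transition state lie? On the computed path, 28% of the stretch of the path in which the bonds change lies before the transition state. How high is it? The climb comes out as a 15.0 kcal/mol barrier above the complex of the two partners, in electronic energy at B3LYP-D3(BJ)/def2-SVP in the gas phase. Beside it stands a 16.4 kcal/mol barrier above the complex of the two partners, in electronic energy at ωB97M-V/def2-TZVP//B3LYP-D3(BJ)/def2-SVP in the gas phase.

And how far have the forming bonds come there? Early or late is judged here by the bond orders: on average the two forming bonds have come 19% of their way at the transition state (early under 40%, late over 60%), which makes it early; the place on the way, in per cent of the stretch, is a second measure. Along the path the bonds change in one stage.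

Now C6-C9 and C5-C8 once more. The calculation finds that 100% into the stretch of the path in which the bonds change, the electronic energy at B3LYP-D3(BJ)/def2-SVP in the gas phase stands at 59.5 kcal/mol below the complex of the two partners; C6-C9 is 1.67 Å long (bond order 0.97), C5-C8 is 1.53 Å long (0.99). By the calculation, at 100% of that stretch the path is not yet at its end: the energy there lies 22.7 kcal/mol above the minimum at the product end of the path. The step comes with a reaction energy of -82.2 kcal/mol between the minima at the two ends of the path, in electronic energy at B3LYP-D3(BJ)/def2-SVP in the gas phase.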